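`COC(=O)Oc1ccccc1-[c:3]1[n:1][n:5][n:2](C)[n:6]1`

C3-N1 and N2-N5 are the two bonds at stake in this drawing: `COC(=O)Oc1ccccc1-[c:3]1[n:1][n:5][n:2](C)[n:6]1>>COC(=O)Oc1ccccc1[C:3]#[N+:6][N-:2]C.[N:1]#[N:5]`. The step drawn here, read from left to right, is a loss of dinitrogen from a 2-substituted tetrazole to a nitrile imine.

The left side holds one molecule, `COC(=O)Oc1ccccc1-c1nnn(C)n1`. Its tetrazole is a ring of five atoms, four of them nitrogen and one carbon. The right side holds two molecules: the nitrile imine `C[N-][N+]#Cc1ccccc1OC(=O)OC` and dinitrogen `N#N`.

C3-N1 breaks, which parts the ring carbon from N1. N2-N5 breaks as well, which parts N5 from N2. The ring opens at these two places, and the stretch made of N1 and N5 comes away as dinitrogen. Every bond on the product side joins atoms that were already bonded in the reactant, and the step links no pair of atoms that stood apart. What differs is how those bonds are drawn: N5-N1 is a triple bond in dinitrogen, and C3-N6 is a triple bond in the nitrile imine.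

At C3 sits the benzene ring, and the ring position next to the one bonded to C3 holds a methyl carbonate group. At N2 sits a methyl group. The reactant as drawn carries no formal charge. The nitrile imine carries two formal charges: plus on N6 and minus on N2.

The two reaction energies told here are taken between the separate, relaxed molecules of the two sides, as the product side's energy less the reactant side's; in this class one molecule becomes two; a single level serves throughout, B3LYP-D3(BJ)/def2-SVP in the gas phase, for geometries and harmonic frequencies too; each species counts as an ideal gas at 1 atm, 298.15 K. This step's reaction energy: 24.8 kcal/mol in electronic energy, 9.4 kcal/mol in free energy; the correction is -15.4 kcal/mol. -12.1 kcal/mol is the entropy term by itself: splitting one molecule into two trades vibration for translation and rotation; the rest of the correction, -3.3 kcal/mol, is zero-point energy and thermal enthalpy. Across all classes, over 8,144 computed steps in which one molecule becomes two (none larger than 24 non-hydrogen atoms), -15.1 kcal/mol is the median correction, and from -17.1 kcal/mol to -13.3 kcal/mol lie four in five; where no class is known, take 15.1 kcal/mol off the electronic reaction energy and keep a margin of 2.0 kcal/mol. The margin is too narrow for some kinds of splitting, though, which take off about 18 kcal/mol. Within the class, over 274 counted steps, the correction has its median at -16.5 kcal/mol; -17.2 kcal/mol to -15.7 kcal/mol holds four of five; this step lies over that range. The finer rule puts the reaction energy in free energy of a further step of the class at its electronic reaction energy less 16.5 kcal/mol, margin 0.8 kcal/mol, as far as that range reaches from the median; what the margin covers is the correction's spread, not the error of a reaction energy. On this step the coarser rule gives 9.7 kcal/mol against 9.4 kcal/mol computed: 0.3 kcal/mol apart, inside the coarser rule's margin of 2.0 kcal/mol. The class's rule, worked likewise: 24.8 kcal/mol less 16.5 kcal/mol gives 8.3 kcal/mol, 1.1 kcal/mol from the computed 9.4 kcal/mol, outside the class's margin of 0.8 kcal/mol; here the coarser rule comes nearer.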